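`Fc1ccccc1[C:8]#[N+:9][S-:1].FC(F)[C:3]#[CH:2]>>Fc1ccccc1-[c:8]1[n:9][s:1][cH:2][c:3]1C(F)F`

`Fc1ccccc1[C:8]#[N+:9][S-:1].FC(F)(F)[C:3]#[CH:2]>>Fc1ccccc1-[c:8]1[n:9][s:1][cH:2][c:3]1C(F)(F)F`

The two reactions drawn here belong to one class: read from left to right, each is a 1,3-dipolar cycloaddition of a nitrile sulfide to an alkyne.

One thing separates the two drawings: the difluoromethyl member has a difluoromethyl group on C3, and the trifluoromethyl member has a trifluoromethyl group on that same atom. A hydrogen on the group's carbon in the one is a fluorine in the other. The nitrile sulfide is the same molecule in both reactions: a benzene ring with a fluorine next to the point of attachment, joined to C8, with C8 triple-bonded to N9 and N9 bonded to S1. N9 carries the plus charge and S1 the minus charge. The partner is a terminal alkyne, with C2 carrying its hydrogen and C3 carrying the fluorinated group. Two new bonds form in each reaction, C8-C3 and S1-C2, and no bond breaks. C8-N9 and C3-C2, both triple as drawn on the left, end up as bonds of the new ring. The changed group stands directly on a reacting atom: C3 is one end of the new bond C8-C3. Each product is an isothiazole, a five-membered ring holding one sulfur, one nitrogen and three carbons. The ring runs S1, N9, C8, C3, C2, with the fluorinated benzene ring on C8, the changed group on C3 and the hydrogen on C2.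

Both members' barriers are counted from the separated molecules; both levels use one set of geometries, optimised at B3LYP-D3(BJ)/def2-SVP; at 1.0 kcal/mol or less a gap counts as too close to call; every barrier below is an electronic energy in the gas phase. The difluoromethyl member's barrier stands at 3.9 kcal/mol and the trifluoromethyl member's at 2.8 kcal/mol at B3LYP-D3(BJ)/def2-SVP, a gap of 1.1 kcal/mol with the trifluoromethyl member as the lower. At B3LYP-D3(BJ)/def2-TZVP one finds a barrier of 7.5 kcal/mol for the difluoromethyl member and of 6.3 kcal/mol for the trifluoromethyl member: the two lie 1.2 kcal/mol apart, and the trifluoromethyl member has the lower barrier. From B3LYP-D3(BJ)/def2-SVP to B3LYP-D3(BJ)/def2-TZVP the difluoromethyl member's barrier moves by +3.6 kcal/mol and the trifluoromethyl member's by +3.5 kcal/mol; the gap between the two, counted as the trifluoromethyl member's barrier less the difluoromethyl member's, changes from -1.1 kcal/mol to -1.2 kcal/mol, by 0.1 kcal/mol. For the 312 pairs counted in this class, which 247 reactions make up, a barrier's move has a median size of 2.2 kcal/mol, a gap's move one of 0.2 kcal/mol, and eight of ten gaps move by no more than 0.6 kcal/mol; of the 99 pairs whose gap is called at B3LYP-D3(BJ)/def2-SVP, the order at B3LYP-D3(BJ)/def2-TZVP is the same in 81, the reverse in none and too close to call in 18; this pair is among those counted. For a further pair of this class, the gap at B3LYP-D3(BJ)/def2-SVP carries over to B3LYP-D3(BJ)/def2-TZVP as it is, within 0.6 kcal/mol in eight cases of ten; a single barrier is another matter: its median move, 2.2 kcal/mol, is at least twice the gap's, 0.2 kcal/mol; none of these numbers says how accurate either level is. This pair's gap moves by 0.1 kcal/mol, within the allowance of 0.6 kcal/mol; the order of the two holds, with the trifluoromethyl member the lower at B3LYP-D3(BJ)/def2-SVP as at B3LYP-D3(BJ)/def2-TZVP.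

How often such an estimate holds was counted on some computed cases of the class; for further cases it may hold less often.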